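What can be read off the drawings alone? In `CC(C)C[C:4]([C:10](C)=[O:8])=[C:5]=[O:2]`, C4 carries an isobutyl group and an acetyl group, whose carbon C10 holds O8 and a methyl group. C4 is double-bonded to the ketene carbon C5, which holds O2. In `CO[C:7]#[CH:9]`, C7 carries the methoxy group and C9 carries a hydrogen.

What has to be known next is which atoms pair up, and two pairings are open. In one, O8-C7 and C5-C9 form, as in `CC(C)C[C:4]([C:10](C)=[O:8])=[C:5]=[O:2].CO[C:7]#[CH:9]>>CO[c:7]1[o:8][c:10](C)[c:4](CC(C)C)[c:5](=[O:2])[cH:9]1`, and the substituted carbon C7 ends up bonded to the acyl oxygen. In the other, O8-C9 and C5-C7 form, as in `CC(C)C[C:4]([C:10](C)=[O:8])=[C:5]=[O:2].CO[C:7]#[CH:9]>>CO[c:7]1[c:5](=[O:2])[c:4](CC(C)C)[c:10](C)[o:8][cH:9]1`, and C7 ends up bonded to the ketene carbon. The drawn products are `COc1cc(=O)c(CC(C)C)c(C)o1` and `COc1coc(C)c(CC(C)C)c1=O`, each a six-membered ring.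

Which pairing should have the lower barrier? The forecaster reasoned that C5 would be the electrophilic site and O8 the nucleophilic end of the ketene molecule. It reasoned that the methoxy oxygen would make C9 the nucleophilic end of the alkyne and that C7 would be able to carry positive charge. The forecaster thought that the matched arrangement would join C9 to C5 and leave O8 to capture C7. The forecaster argued that the other pairing would place positive charge on C9 with nothing to stabilise it. The forecaster expected that the path with the substituted carbon at the acyl oxygen would have the lower barrier. It also guessed a figure for the gap between the two barriers.

Energies are given in electronic energy at ωB97M-V/def2-TZVP//B3LYP-D3(BJ)/def2-SVP in the gas phase, unless something else is named, and a barrier is counted from the separated molecules. On the two barriers, the blind forecast that the substituted carbon at acyl oxygen path would have the lower barrier holds: the barrier in electronic energy above the separated molecules at ωB97M-V/def2-TZVP//B3LYP-D3(BJ)/def2-SVP in the gas phase on the substituted carbon at ketene carbon path, 27.3 kcal/mol, is higher than that on the substituted carbon at acyl oxygen path, 12.9 kcal/mol. The blind forecast of 8.0 kcal/mol for the gap by which the substituted carbon at acyl oxygen path would lie below the other, both barriers taken in electronic energy above the separated molecules at ωB97M-V/def2-TZVP//B3LYP-D3(BJ)/def2-SVP in the gas phase, came out 6.4 kcal/mol too small.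

Those two heights leave a question open: what do the saddle points themselves look like? For the extent of bond change, bond orders are Wiberg bond orders in the IAO basis, at B3LYP-D3(BJ)/def2-SVP. The calculation has O8-C7 at 2.61 Å and C5-C9 at 2.10 Å at the transition state of the substituted carbon at acyl oxygen path. Which of those two bonds has gone further? C5-C9 is further along than O8-C7 at the transition state of the substituted carbon at acyl oxygen path. The same look goes to the rival pairing, where the optimised structure has O8-C9 at 2.18 Å and C5-C7 at 2.07 Å at the transition state of the substituted carbon at ketene carbon path.

What is the gap between the paths, stated plainly? The barrier in electronic energy above the separated molecules at ωB97M-V/def2-TZVP//B3LYP-D3(BJ)/def2-SVP in the gas phase of the substituted carbon at acyl oxygen path lies 14.4 kcal/mol below that of the substituted carbon at ketene carbon path, and the substituted carbon at acyl oxygen path is favoured over the substituted carbon at ketene carbon path, of the paths computed.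

What sets the two saddle points apart? A sceptic starts with how far the forming bonds have come: the mean share of their change in bond order that the two forming bonds have made at the transition state of the substituted carbon at acyl oxygen path, 15%, is smaller than that at the transition state of the substituted carbon at ketene carbon path, 25%. Do the two forming bonds keep pace with each other? The synchronicity at the transition state of the substituted carbon at ketene carbon path, 0.74, is larger than that at the transition state of the substituted carbon at acyl oxygen path, 0.18. And where do the saddle points sit along their paths? The transition state is early in both paths.

What about the two products, each set against the same starting molecules? The reaction energy in electronic energy between the separate, relaxed molecules of the two sides at ωB97M-V/def2-TZVP//B3LYP-D3(BJ)/def2-SVP in the gas phase on the substituted carbon at acyl oxygen path, -73.1 kcal/mol, is lower than that on the substituted carbon at ketene carbon path, -61.9 kcal/mol. A sceptic asks for one more pair of barriers. The barrier in electronic energy above the separated molecules at B3LYP-D3(BJ)/def2-SVP in the gas phase on the substituted carbon at acyl oxygen path, 7.2 kcal/mol, is lower than that on the substituted carbon at ketene carbon path, 20.8 kcal/mol.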